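`[N-]=[N+:2]=[N-:5].C=C[C:7]([CH:6]=[CH2:3])=[O:9]`

The azide anion is a chain of three nitrogens: N5 stands at one end with a formal negative charge, N2 stands in the middle with a formal positive charge, and a third nitrogen at the other end carries a formal negative charge. The other reactant is a ketone. Its carbonyl carbon C7 carries the oxygen O9 and two vinyl groups. One of these vinyl groups is built from C6, which bears one hydrogen and is bonded directly to C7, and from C3, a methylene end with two hydrogens. The second vinyl group has no labelled atoms and stays as drawn on both sides.

Written out with its labels, the reaction is `[N-]=[N+:2]=[N-:5].C=C[C:7]([CH:6]=[CH2:3])=[O:9]>>C=C/[C:7](=[CH:6]\[CH2:3][N:5]=[N+:2]=[N-])[O-:9]`. One bond forms, N5-C3, joining an end nitrogen of the azide to the methylene end of the vinyl group. In the drawing, C3-C6 drops to a single bond, C6-C7 rises to a double bond, and C7-O9 drops to a single bond. The formal negative charge on N5 is gone from the drawn product, and O9 carries one there.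

As drawn, from left to right, this step is a conjugate addition to an unsaturated carbonyl compound.

The level is B3LYP-D3(BJ)/ma-def2-SVP (with p functions on hydrogen) in a conductor-like polarizable continuum model of dimethyl sulfoxide, the energies are given in electronic energy and a barrier is counted from the complex of the two partners, unless something else is named; the geometries were optimised in that medium too. Throughout, by bond order is meant the Wiberg bond order in the IAO basis.

What separation do N5 and C3 show partway up the path? 25% of the way along the stretch of the path in which the bonds change, the electronic energy at B3LYP-D3(BJ)/ma-def2-SVP (with p functions on hydrogen) in a conductor-like polarizable continuum model of dimethyl sulfoxide lies 3.3 kcal/mol above the complex of the two partners; N5-C3 measures 2.41 Å (bond order 0.12).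

Where does the transition state lie? The transition state comes at 79% of the stretch of the path in which the bonds change. Judged by how far the bond change has come at the transition state, 67% (under 40% early, over 60% late), the transition state is late; the per cent of the stretch says where it lies on the way, which is another measure.

The atoms to look at there are again N5 and C3, the pair that the new bond joins. What do they show at that point? 79% of the way along the stretch of the path in which the bonds change, the electronic energy at B3LYP-D3(BJ)/ma-def2-SVP (with p functions on hydrogen) in a conductor-like polarizable continuum model of dimethyl sulfoxide lies 10.4 kcal/mol above the complex of the two partners; N5-C3 measures 1.80 Å (bond order 0.56). The computed step has a reaction energy of 9.2 kcal/mol at B3LYP-D3(BJ)/ma-def2-SVP (with p functions on hydrogen) in a conductor-like polarizable continuum model of dimethyl sulfoxide, in electronic energy, between the minima at the two ends of the path.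

How high is the barrier on this path? The calculation finds a 10.4 kcal/mol barrier at B3LYP-D3(BJ)/ma-def2-SVP (with p functions on hydrogen) in a conductor-like polarizable continuum model of dimethyl sulfoxide, in electronic energy, above the complex of the two partners. Beside that value stands an 11.9 kcal/mol barrier at ωB97M-V/def2-TZVP//B3LYP-D3(BJ)/ma-def2-SVP (with p functions on hydrogen) in a conductor-like polarizable continuum model of dimethyl sulfoxide, in electronic energy, above the complex of the two partners.

Along the path the bonds change in one stage.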